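Which groups sit at the reacting atoms of `c1cncc([C:3]#[N+:7][CH-:1][C:2]2=[C:8]([CH3:4])CCC2)c1>>c1cncc(/[CH:3]=[N:7]/[CH:1]=[C:2]2/CCC[C:8]2=[CH2:4])c1`?

As drawn, from left to right, this step is a [1,6] shift of hydrogen from a methyl group, cis to the dipole on the far carbon of the vinyl group, to the nitrile carbon of a C-vinyl nitrile ylide, giving a 2-azatriene.

C3, the nitrile carbon, carries a pyridine ring, attached at the ring position meta to the pyridine nitrogen, and is drawn with a triple bond to N7. N7 bears the formal positive charge and C1 the formal negative charge; C1 carries one hydrogen and links N7 to C2. C2 and C8 are the two alkene carbons of a cyclopentene, whose other three ring atoms are methylene groups. C8 carries C4, a methyl group, and H4 is one of the three hydrogens of that methyl group. C3 and C4 stand at the two ends of the chain C3, N7, C1, C2, C8, C4.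

Which bonds change along that chain?

H4-C4 breaks and H4-C3 forms. C4-C8 rises to a double bond, C2-C1 rises to a double bond, and C8-C2 drops to a single bond. The bond between the nitrile carbon and its nitrogen is drawn triple in the reactant and double in the product.

What is new in the product?

The product `[CH2:4]=[C:8]1CCC/[C:2]1=[CH:1]/[N:7]=[CH:3]/c1cccnc1` carries no formal charges. It has two exocyclic double bonds on neighbouring ring carbons, and C3 now bears a hydrogen.

Barriers from the reactant at its lowest located minimum, in electronic energy, in the gas phase, on geometries optimised at B3LYP-D3(BJ)/def2-SVP. This step's barrier reads 14.7 kcal/mol at B3LYP-D3(BJ)/def2-SVP and 18.0 kcal/mol at ωB97M-V/def2-TZVP, a move by +3.3 kcal/mol. Computed alike, 166 steps of its class show a median move of +2.8 kcal/mol; eight of ten moves range from +2.0 kcal/mol to +3.6 kcal/mol: this step lies inside that span. Take the barrier at B3LYP-D3(BJ)/def2-SVP of a next step computed alike and add the median of its class; the barrier at ωB97M-V/def2-TZVP should lie within 0.8 kcal/mol of that: among the steps counted the allowance covered eight of ten or more. On this step itself the barrier at B3LYP-D3(BJ)/def2-SVP lies 3.3 kcal/mol from the one at ωB97M-V/def2-TZVP; the median added brings it to 17.5 kcal/mol, 0.5 kcal/mol away: within the allowance. The 166 steps counted include this step.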